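What exactly changes, and between which atoms, when this chain of three nitrogens meets this alkyne?

Start with what is drawn, and with the groups at the reacting atoms: `[NH:5]=[NH+:7][NH-:9].CO[C:2]#[CH:8]>>CO[C:2]1=[CH:8][NH:5][NH:7][NH:9]1`.

The step drawn here, read from left to right, is a 1,3-dipolar cycloaddition of an azimine to an alkyne.

The azimine is an open chain of three nitrogens, N5, N7 and N9, and each of them carries one hydrogen. N5 is an end atom, doubly bonded to the middle atom N7. N7 bears the formal positive charge. N9, the other end atom, is singly bonded to N7 and bears the formal negative charge. The alkyne has two carbons joined by a triple bond. C2 bears a methoxy group, attached through its oxygen. C8 bears one hydrogen.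

Now the pairing, as the labels give it. The two end nitrogens meet the two alkyne carbons: N5 bonds to C8, the carbon with the hydrogen, and N9 bonds to C2, the carbon with the methoxy group. Two new bonds form, N5-C8 and N9-C2. The middle atom N7 gains no new neighbour. N5-N7 drops to a single bond, and C8-C2 drops to a double bond. No hydrogen changes its atom, and the methoxy group remains on C2.

What is new in the product, `COC1=CNNN1`, is a five-membered ring of two carbons and three nitrogens. Its one double bond lies between the two carbons, and all three nitrogens are neutral, each with its hydrogen and two single bonds in the ring.

B3LYP-D3(BJ)/def2-SVP, gas phase, for energies, geometries and harmonic frequencies alike; in this class two molecules meet at the saddle point, and both barriers count from the separated molecules.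

Zero-point energy is what a molecule's vibrations keep at absolute zero; a barrier takes in its change from starting point to saddle point.

A correction of +1.0 kcal/mol leads from 10.5 kcal/mol in electronic energy to 11.5 kcal/mol with zero-point energy.

Over 338 counted reactions of the class: a median of +1.0 kcal/mol, +0.7 kcal/mol to +1.3 kcal/mol for four in five.

Adding 1.0 kcal/mol to the electronic barrier of each of these reactions gave the one with zero-point energy to within 0.3 kcal/mol in at least four cases in five: the margin to keep.

For this reaction the sum is 11.5 kcal/mol, the computed barrier 11.5 kcal/mol: a gap of 0.0 kcal/mol, inside the margin.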